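Let us begin with what the forecaster could see, and what it could not. It had the two drawn structures, `N[CH:3]1[CH2:4]C[CH:5]1[O:1]O` and `N[CH:3]([O:1]O)[CH:5]1C[CH2:4]1`, the list of bonds that change, and the method to be used. It had no number from the calculation. On the board the reactant is a four-membered carbon ring with an amino group on C3 and a hydroperoxy group on C5, bound through O1. In the product the ring has three carbons, and C3 stands outside it, carrying both the amino group and the hydroperoxy group. To get there, C5-C4 forms and C3-O1 forms, while C3-C4 breaks and C5-O1 breaks.

The forecaster pictured both groups moving at once across the link between C3 and C5, with O1 bridging the two carbons on its way and C4 bridging them as well. It reasoned that such a doubly bridged arrangement would be costly, since four bonds would have to be partly made or broken at once. It thought the amino group on C3 could ease the arrival of the oxygen, and that the oxygen lone pairs could help C5 as it gives up O1, so the barrier was expected to be high but tempered. For the geometry, the forecaster assumed that each new bond would be roughly midway in its making, with the new carbon-carbon contact expected to be somewhat longer than the new carbon-oxygen contact. The forecaster argued that the bonds made and broken are of the same types, so the two ends of the path should lie close in energy and the transition state should sit near the middle of the path.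

Now we turn to the calculation, and we take geometry before energy. The reacting atoms C3, C4, C5 and O1 form a ring of four atoms at the saddle point. The optimised structure has C5-C4 measuring 1.91 Å at the transition state, against C5-C4 measuring 1.50 Å at the product end of the path. The blind forecast of 2.10 Å for C5-C4 at the transition state came out 0.19 Å too long. The other new contact comes out with C3-O1 measuring 2.51 Å, and it ends as C3-O1 measuring 1.44 Å at the product end of the path. On this carbon-oxygen distance, the blind forecast of 2.00 Å for C3-O1 at the transition state came out 0.51 Å too short.

How far have the four bonds come? A word on terms: by bond order is meant the Wiberg bond order in the IAO basis, by charge the IAO charge, at B3LYP-D3(BJ)/def2-SVP. For the two bonds that are given up, C3-C4 has made 76% of its change in bond order at the transition state, and C5-O1 has made 71% of its change in bond order. For the two new ones, C5-C4 has made 43% of its change in bond order, whereas C3-O1 has made 5% of its change in bond order. Over the whole set, the four forming and breaking bonds have made 49% of their change in bond order on average. As to where the saddle point lies on the path, the blind forecast that the transition state would be central holds: the transition state is central.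

That leaves the energy, and we fix the convention once: energies are given in electronic energy at ωB97M-V/def2-TZVP//B3LYP-D3(BJ)/def2-SVP in the gas phase, unless something else is named, and a barrier is counted from the minimum at the reactant end of the path. Between the two minima the calculation finds a reaction energy of -0.6 kcal/mol in electronic energy between the minima at the two ends of the path at ωB97M-V/def2-TZVP//B3LYP-D3(BJ)/def2-SVP in the gas phase. The climb to the saddle point is a 70.9 kcal/mol barrier in electronic energy above the minimum at the reactant end of the path at ωB97M-V/def2-TZVP//B3LYP-D3(BJ)/def2-SVP in the gas phase. The blind forecast of 49.0 kcal/mol for the barrier in electronic energy above the minimum at the reactant end of the path at ωB97M-V/def2-TZVP//B3LYP-D3(BJ)/def2-SVP in the gas phase came out 21.9 kcal/mol too low.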